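The bonds to be made in `Fc1cccc([CH2:1][OH:8])c1.COC[N:9]=[CH2:6]>>Fc1cccc([CH:1]=[O:8])c1.COC[NH:9][CH3:6]` are H1-C6 and H8-N9; those to be broken are H1-C1 and O8-H8. C1 carries O8 and the ring with its fluorine, while N9 carries the methoxymethyl group and a double bond to C6. H1 passes from C1 to C6, and H8 passes from O8 to N9. In the same step, C1-O8 rises to a double bond and C6-N9 drops to a single bond. As drawn, from left to right, this step is an uncatalysed transfer of two hydrogens from an alcohol to an imine.

The saddle point and the minima on both sides were optimised at B3LYP-D3(BJ)/def2-SVP, and every other level named here is a single point on those geometries. How far does the barrier of this one saddle point differ from level to level? Which way does each shift go? And how far do the reaction energies differ across the same levels?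

Unless something else is named, barriers are counted from the separated molecules and given in electronic energy, in the gas phase, at B3LYP-D3(BJ)/def2-SVP. The shifts come before the barriers, taken one functional after another and, within a functional, one basis set after another. The first pair of levels shares a functional. With B3LYP-D3(BJ)/def2-SVP as the reference, M06-2X/6-311+G(d,p)//B3LYP-D3(BJ)/def2-SVP gives a barrier, counted from the separated molecules, that is 11.2 kcal/mol higher, in electronic energy in the gas phase. Keeping that functional and exchanging the basis set, with B3LYP-D3(BJ)/def2-SVP as the reference, M06-2X/def2-TZVP//B3LYP-D3(BJ)/def2-SVP gives a barrier, counted from the separated molecules, that is 11.8 kcal/mol higher, in electronic energy in the gas phase. The next level stands alone with its functional and uses the basis set of the geometry's own level. With B3LYP-D3(BJ)/def2-SVP as the reference, PBE0-D3(BJ)/def2-SVP//B3LYP-D3(BJ)/def2-SVP gives a barrier, counted from the separated molecules, that is 1.1 kcal/mol lower, in electronic energy in the gas phase. Another functional then comes with the same two basis sets as the first pair. With B3LYP-D3(BJ)/def2-SVP as the reference, ωB97X-D/6-311+G(d,p)//B3LYP-D3(BJ)/def2-SVP gives a barrier, counted from the separated molecules, that is 9.5 kcal/mol higher, in electronic energy in the gas phase. Exchanging the basis set once again, with B3LYP-D3(BJ)/def2-SVP as the reference, ωB97X-D/def2-TZVP//B3LYP-D3(BJ)/def2-SVP gives a barrier, counted from the separated molecules, that is 10.1 kcal/mol higher, in electronic energy in the gas phase.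

And how high are the barriers themselves? Level after level on the same structures (the saddle point and the minima on both sides, from B3LYP-D3(BJ)/def2-SVP), the barrier in electronic energy above the separated molecules in the gas phase reads 13.7 kcal/mol at B3LYP-D3(BJ)/def2-SVP, 24.9 kcal/mol at M06-2X/6-311+G(d,p), 25.5 kcal/mol at M06-2X/def2-TZVP, 12.6 kcal/mol at PBE0-D3(BJ)/def2-SVP, 23.2 kcal/mol at ωB97X-D/6-311+G(d,p) and 23.8 kcal/mol at ωB97X-D/def2-TZVP.

Now the reaction energies, in the same order of levels. The geometry's own level opens the series with a -15.2 kcal/mol reaction energy at B3LYP-D3(BJ)/def2-SVP in the gas phase, in electronic energy, between the separate, relaxed molecules of the two sides. The functional of the first pair comes to a -11.4 kcal/mol reaction energy at M06-2X/6-311+G(d,p)//B3LYP-D3(BJ)/def2-SVP in the gas phase, in electronic energy, between the separate, relaxed molecules of the two sides with one basis set, and to a -11.3 kcal/mol reaction energy at M06-2X/def2-TZVP//B3LYP-D3(BJ)/def2-SVP in the gas phase, in electronic energy, between the separate, relaxed molecules of the two sides with the other. The level that stands alone gives a -15.0 kcal/mol reaction energy at PBE0-D3(BJ)/def2-SVP//B3LYP-D3(BJ)/def2-SVP in the gas phase, in electronic energy, between the separate, relaxed molecules of the two sides. The remaining pair ends the series with a -13.7 kcal/mol reaction energy at ωB97X-D/6-311+G(d,p)//B3LYP-D3(BJ)/def2-SVP in the gas phase, in electronic energy, between the separate, relaxed molecules of the two sides and a -13.8 kcal/mol reaction energy at ωB97X-D/def2-TZVP//B3LYP-D3(BJ)/def2-SVP in the gas phase, in electronic energy, between the separate, relaxed molecules of the two sides.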